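How high is the barrier when these two molecules close a ring, and how far have the new bonds come at the top of the climb?

Let us take it slowly, and begin with what a forecaster could see before any calculation: the structures and the bonds that change. It could see none of the computed numbers. The reaction as drawn is `O=[N+]([O-])/[CH:2]=[CH:8]/[CH:7]=[CH2:1].CC[C:3](C=O)=[CH2:9]>>CC[C@@:3]1(C=O)[C@@H:2]([N+](=O)[O-])[CH:8]=[CH:7][CH2:1][CH2:9]1`.

The step drawn here, read from left to right, is a Diels-Alder reaction.

Partner A is `[CH2:1]=[CH:7]/[CH:8]=[CH:2]/[N+](=O)[O-]`, which bears C1, C2, C7 and C8, and partner B is `[CH2:9]=[C:3](C=O)CC`, which bears C3 and C9. Read partner A along its chain of four carbons. C2 carries the nitro group, and C1 is the methylene end at the far side. In partner B, C3 carries the formyl group and the ethyl group, and C9 is a methylene end. Two bonds form, C1-C9 and C2-C3, so a six-membered ring closes. In that ring C7-C8 rises to a double bond, while C1-C7, C8-C2 and C9-C3 each drop to a single bond.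

Now follow the forecaster, who had only this drawing to reason from. The forecaster reasoned that the nitro group would drain electron density from partner A and that the formyl group would drain it from partner B. It expected neither partner to be a good donor. It reasoned that so poor a pairing would push the barrier up.

The two new bonds were expected to be very unequal. The forecaster reasoned that C1 would keep some donor character. It expected C9 to be the most electrophilic carbon of partner B because it stands beta to the carbonyl. The forecaster concluded that C1-C9 would be well advanced at the transition state. It reasoned that polarity would be mismatched across C2-C3 and that the quaternary carbon forming at C3 would hold that bond back, so it should stay long. From the unequal bonds and the expected barrier, the forecaster concluded that the transition state would be central.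

Now we can open the calculation and take these items one at a time. The saddle point on this path has a single imaginary frequency of 408i cm-1. Its reacting atoms form a ring of six, in an exo arrangement, with the formyl group s-cis to the C9-C3 double bond. Start with the bond between the two methylene ends, where the optimised structure has C1-C9 at 2.06 Å at the transition state.

The forecast of 2.15 Å for C1-C9 is 0.09 Å longer than the calculated value and counts as a hit.

The other new bond appears as C2-C3 at 2.61 Å.

The forecast of 2.60 Å for C2-C3 is 0.01 Å shorter than the calculated value and counts as a hit.

For scale, the finished ring has C1-C9 at 1.53 Å at the product end of the path and C2-C3 at 1.58 Å.

Next come the energies, and one convention covers them: energies are given in electronic energy with zero-point energy at ωB97M-V/def2-TZVP//B3LYP-D3(BJ)/def2-SVP in the gas phase and a barrier is counted from the separated molecules, unless something else is named. Across the whole step the calculation has a reaction energy of -37.2 kcal/mol between the separate, relaxed molecules of the two sides, in electronic energy with zero-point energy at ωB97M-V/def2-TZVP//B3LYP-D3(BJ)/def2-SVP in the gas phase. Reaching the saddle point means bending both molecules, and here the electronic distortion energy of partner A at B3LYP-D3(BJ)/def2-SVP in the gas phase, 17.7 kcal/mol, is larger than that of partner B, 12.3 kcal/mol. Set against that cost stands an electronic interaction energy of -19.6 kcal/mol between the two distorted partners at the transition state at B3LYP-D3(BJ)/def2-SVP in the gas phase. The climb in plain electronic energy comes out as a 10.3 kcal/mol barrier above the separated molecules, in electronic energy at B3LYP-D3(BJ)/def2-SVP in the gas phase. The figure your question asks for is a 20.0 kcal/mol barrier above the separated molecules, in electronic energy with zero-point energy at ωB97M-V/def2-TZVP//B3LYP-D3(BJ)/def2-SVP in the gas phase.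

The blind forecast of 27.0 kcal/mol for the barrier in electronic energy with zero-point energy above the separated molecules at ωB97M-V/def2-TZVP//B3LYP-D3(BJ)/def2-SVP in the gas phase lies 7.0 kcal/mol over the calculated value.

That leaves the look of the transition state, and one further convention applies to it: by bond order is meant the Wiberg bond order in the IAO basis, by charge the IAO charge, at B3LYP-D3(BJ)/def2-SVP. The two new bonds stand at a bond order of 0.46 for C1-C9 at the transition state and a bond order of 0.19 for C2-C3. Within the chain of partner A we find a bond order of 1.37 for C7-C8, a bond order of 1.43 for C1-C7 and a bond order of 1.51 for C8-C2. On partner B there is a bond order of 1.43 for C9-C3. C1-C9 has covered 46% of the way to its product bond order, and C2-C3 has covered 20% of the way to its product bond order. Across the pair, the two forming bonds have made 33% of their change in bond order on average. The structure also has a synchronicity of 0.61 at the transition state. Look next at the motion across the saddle point: C1-C9 makes up 82% of the stretching of the two forming bonds in the imaginary mode. As for the sequence, along the path C1-C9 changes before C2-C3.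

The blind forecast that the transition state would be central does not hold: the transition state is early.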